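In the reaction `CC[C:6]1=[CH:1][CH2:8][N:5]=[N:7][C@H:3]1c1ccccc1>>CC/[C:6]([CH:1]=[CH2:8])=[CH:3]\c1ccccc1.[N:5]#[N:7]`, the six-membered ring of the reactant contains two nitrogen atoms, N5 and N7, joined by a double bond, and each nitrogen has one carbon neighbour. N7 is bonded to C3, a stereocentre that bears a phenyl group and one hydrogen. N5 is bonded to C8, a methylene carbon that bears two hydrogens. C1 and C6, the remaining ring atoms, share the ring's carbon-carbon double bond: C6 is bonded to C3 and carries an ethyl group, and C1 is bonded to C8 and carries one hydrogen. The step drawn here, read from left to right, is a retro-Diels-Alder loss of dinitrogen from a 3,6-dihydropyridazine to a diene.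

Two bonds break, C8-N5 and C3-N7, and these are the two bonds that tie the nitrogen pair to carbon. N7-N5 rises to a triple bond, and the two nitrogen atoms leave as the separate molecule `N#N`. The four carbons C8, C1, C6 and C3 stay joined in one open chain. Along that chain, C8-C1 rises to a double bond, C6-C3 rises to a double bond, and C1-C6 drops to a single bond. In the diene `[CH2:8]=[CH:1]/[C:6](=[CH:3]/c1ccccc1)CC`, the only ring is that of the phenyl group; C8 is now a terminal methylene, and the stereocentre drawn at C3 is gone. The drawn geometry places the phenyl group on the same side of the new C6-C3 double bond as the ethyl group.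

Both barriers are electronic energies in the gas phase, counted from the reactant at its lowest located minimum, on geometries from B3LYP-D3(BJ)/def2-SVP. +1.0 kcal/mol: by so much this step's barrier moves from B3LYP/def2-SVP, 8.2 kcal/mol, to B3LYP-D3(BJ)/def2-SVP, 9.2 kcal/mol. Among the 326 steps of its class computed alike the median move is -0.2 kcal/mol; between -0.8 kcal/mol and +0.4 kcal/mol lie eight of ten: this step lies over the upper end of that span. Between B3LYP/def2-SVP and B3LYP-D3(BJ)/def2-SVP the class's median move is small, -0.2 kcal/mol: on a next step of this class computed alike it is the allowance that counts: 0.6 kcal/mol around the barrier at B3LYP/def2-SVP with the median added, as in eight of ten or more of these steps. Tried on this step: 8.0 kcal/mol expected, 9.2 kcal/mol found at B3LYP-D3(BJ)/def2-SVP: off by 1.2 kcal/mol, outside the allowance.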